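`C[C:7](=O)[O:8]/[CH:1]=[CH:9]\[CH:4]=[N:3]\c1cccc(Cl)c1`

One group changes between these two reactions, and you find it on N3: in one member that atom carries 3-chlorophenyl, in the other difluoromethyl. Here is the 3-chlorophenyl member as drawn: `C[C:7](=O)[O:8]/[CH:1]=[CH:9]\[CH:4]=[N:3]\c1cccc(Cl)c1>>C[C:7](=O)[N:3](c1cccc(Cl)c1)/[CH:4]=[CH:9]\[CH:1]=[O:8]`. The difluoromethyl member starts from `C[C:7](=O)[O:8]/[CH:1]=[CH:9]\[CH:4]=[N:3]\C(F)F` and ends as `C[C:7](=O)[N:3](C(F)F)/[CH:4]=[CH:9]\[CH:1]=[O:8]`. Lay the two drawings side by side and you see that every other atom is the same.

Where does the changed group sit relative to the reacting atoms? Read the labels. C7, the carbonyl carbon of the acetate, starts out bonded to O8 and ends up bonded to N3. So N3-C7 forms and O8-C7 breaks. Now walk along the chain between those two atoms. N3-C4 drops to a single bond, C4-C9 rises to a double bond, C9-C1 drops to a single bond, and C1-O8 rises to a double bond. The changed group therefore stands directly on N3, an atom that gains a bond in this step.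

What does that leave open? You have three questions to carry with you. Does the barrier respond to the change on N3? Does the new bond at N3 look different at the transition state? And what about the bond that breaks at C7?

Before any energy, the convention: the level is ωB97M-V/def2-TZVP//B3LYP-D3(BJ)/def2-SVP in the gas phase and the energies are given in electronic energy, unless something else is named; a barrier is counted from the reactant at its lowest located minimum. Now the barrier. From the 3-chlorophenyl member to the difluoromethyl member the barrier in electronic energy above the reactant at its lowest located minimum at ωB97M-V/def2-TZVP//B3LYP-D3(BJ)/def2-SVP in the gas phase goes up by 2.1 kcal/mol, from 16.2 kcal/mol to 18.3 kcal/mol.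

Next, open up each transition state. For the language of bonds, bond orders are Wiberg bond orders in the IAO basis, at B3LYP-D3(BJ)/def2-SVP. You begin with N3-C7, the bond at the atom carrying the changed group, and then turn to O8-C7, the other bond at C7. How long is each one, and how far has the pair come? The two members are about the same in the N3-C7 distance, the O8-C7 distance and the mean share of their change in bond order that the two forming and breaking bonds have made, all at the transition state.

Where does the saddle point stand on the path? The transition state is central in both members.

How evenly do the two bonds change? The 3-chlorophenyl member has a synchronicity of 0.88 at the transition state of the 3-chlorophenyl member, and the difluoromethyl member has a synchronicity of 0.93 at the transition state of the difluoromethyl member.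

Where does the step end? The reaction energy in electronic energy between the separate, relaxed molecules of the two sides at ωB97M-V/def2-TZVP//B3LYP-D3(BJ)/def2-SVP in the gas phase for the 3-chlorophenyl member, -0.6 kcal/mol, and that for the difluoromethyl member, -0.2 kcal/mol, are about the same.

One last thing for you to judge yourself: how far does the effect on the barrier hang on the level of theory? Set the next two figures beside the pair you met above. The 3-chlorophenyl member has a 13.4 kcal/mol barrier in electronic energy above the reactant at its lowest located minimum at B3LYP-D3(BJ)/def2-SVP in the gas phase for the 3-chlorophenyl member. The difluoromethyl member has a 14.4 kcal/mol barrier in electronic energy above the reactant at its lowest located minimum at B3LYP-D3(BJ)/def2-SVP in the gas phase for the difluoromethyl member.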